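How far along its path does the saddle point of the step `CC(C)(C)c1ccc(-[c:8]2[n:2][s:4][c:1](=O)[o:5]2)o1>>CC(C)(C)c1ccc([C:8]#[N+:2][S-:4])o1.O=[C:1]=[O:5]` lie, and where does this step stand among its like?

The bonds to be broken are C8-O5 and S4-C1, and no bond forms between atoms that were apart. C8-N2 rises to a triple bond, and C1-O5 rises to a double bond.

The step drawn here, read from left to right, is a loss of carbon dioxide from a 1,3,4-oxathiazol-2-one to a nitrile sulfide.

The reactant `CC(C)(C)c1ccc(-[c:8]2[n:2][s:4][c:1](=O)[o:5]2)o1` is built from two five-membered rings joined by one single bond. One is a furan ring; the other is the heterocycle that the step takes apart. Going round the heterocycle, the atoms are C8, N2, S4, C1 and O5, and O5 is bonded back to C8. C8 bears the furan ring, joined through the furan carbon next to the furan oxygen. N2 and S4 carry no substituent. C1 lies between S4 and O5 and carries the exocyclic carbonyl oxygen, so three heteroatoms surround C1. O5 has C8 and C1 as its only neighbours. The tert-butyl group stands on the other carbon next to the furan oxygen, and it sits on no atom of the heterocycle.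

With C8-O5 and S4-C1 broken, the drawn structures fall into two molecules. C1 leaves with O5 and the carbonyl oxygen as carbon dioxide, `O=[C:1]=[O:5]`. The other product, `CC(C)(C)c1ccc([C:8]#[N+:2][S-:4])o1`, keeps C8, N2 and S4 as an open chain on the furan ring. It is drawn with a triple bond between C8 and N2, a formal positive charge on N2 and a formal negative charge on S4. The bond between nitrogen and sulfur is present on both sides of the arrow. The furan ring and the tert-butyl group also appear unchanged on both sides.

A bond's progress is the share made of its change in Wiberg bond order from end to end of the path; the energies, electronic, in the gas phase, at B3LYP-D3(BJ)/def2-SVP, count from the minimum at the reactant end of the path.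

The barrier comes to 34.7 kcal/mol, the reaction energy to +7.7 kcal/mol.

At the saddle point C8-O5 measures 2.04 Å (bond order 0.28) and S4-C1 measures 2.16 Å (bond order 0.55).

On the mean the two breaking bonds have come 60% of their way at the saddle point; the 144 steps of its class computed alike show a median of 62%, eight of ten between 61% and 62%: this step lies at the lower edge of that span, within a point of its end.

Of these steps the half with a reaction energy of +8.4 kcal/mol or under has its saddle points at a median of 62%, the other half at 62%: within a point of each other: in this class the two halves do not part; this step is of the less uphill half.

Its class beside two others computed alike, in the order of their median reaction energies; each gives that median and the median of how far the bonds have come at the saddle points: an epoxidation of an alkene by a peracid (the Prilezhaev reaction), 176 steps: -53.6 kcal/mol, 27%; a selenoxide syn elimination, 35 steps: -6.7 kcal/mol, 46%; this step's class, 144 steps: +8.4 kcal/mol, 62%.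

Of every 100 steps of this step's class 100 have the bond in C8-O5's place further along at the saddle point, 0 the one in S4-C1's place, and in 0 the two are level or no call can be made; in this step C8-O5 is the further along.

In this step's class the bonds have come within one point of the class's median in eight of ten or more of the steps: so much to allow for on a next step of the class. On the same geometries the more reliable ωB97M-V/def2-TZVP gives this step a barrier of 42.1 kcal/mol and a reaction energy of +17.6 kcal/mol. At ωB97M-V/def2-TZVP the median reaction energy for this step's class would be about +17 kcal/mol in place of +8.4 kcal/mol.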